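How high is the barrier for this ring to give up its sulfur dioxide, and what margin do I keep when I carry that number to a further reaction of the same class?

Let us start with the groups that sit on the ring in the reaction as drawn: `Cc1ccc([C:6]2=[CH:7][CH2:2][S:8](=O)(=O)[CH2:4]2)cc1>>Cc1ccc([C:6]([CH:7]=[CH2:2])=[CH2:4])cc1.O=[S:8]=O`. As drawn, from left to right, this step is a cheletropic loss of sulfur dioxide from a 3-sulfolene to a diene.

The ring in the reactant has five members: four carbons and one sulfur. The sulfur, S8, carries two oxygens, each by a double bond, and it is bonded to two ring carbons, C2 and C4. Both of those are methylene carbons, with two hydrogens each and no other group. C2 is joined to C7, which bears one hydrogen, and C7 is double-bonded to C6. C6 links to C4, and that closes the ring. C6 is the one ring carbon with a substituent: a benzene ring that carries a methyl group para to the point of attachment. This aryl group sits directly on one end of the carbon-carbon double bond, and the hydrogen sits on the other.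

Now the bonds. Sulfur leaves the ring with both of its oxygens, as `O=[S:8]=O`: C2-S8 breaks and C4-S8 breaks. No new link between atoms forms; the remaining changes are changes of bond order along the chain of C2, C7, C6 and C4. C2-C7 rises to a double bond, C6-C4 rises to a double bond, and C7-C6 drops to a single bond. The product `[CH2:2]=[CH:7][C:6](=[CH2:4])c1ccc(C)cc1` is an open chain with two methylene ends, C2 and C4, each now double-bonded, while C6 still bears the aryl group and C7 its hydrogen.

Counted from the reactant at its lowest located minimum; in this class one molecule passes through the saddle point; all at B3LYP-D3(BJ)/def2-SVP, geometries and harmonic frequencies too, as an ideal gas at 298.15 K and 1 atm. Added here are the changes in zero-point energy and thermal enthalpy and the entropy term, which is minus the temperature times the change in entropy. In electronic energy 20.1 kcal/mol, in free energy 17.1 kcal/mol: this reaction's correction comes to -3.0 kcal/mol. One molecule keeps its translation and nearly all its rotation: the entropy term alone comes to -1.3 kcal/mol. 488 reactions of the class are counted: their median correction is -2.6 kcal/mol, and four of five run from -3.3 kcal/mol to -1.8 kcal/mol; here it lies inside that range. Among these reactions a correction of -2.6 kcal/mol brought the electronic barrier to the one in free energy, within a margin of 0.8 kcal/mol, in at least four cases in five. For this reaction the median correction gives 17.5 kcal/mol, the computed barrier 17.1 kcal/mol: a gap of 0.4 kcal/mol, inside the margin. B3LYP-D3(BJ)/def2-SVP puts this step's electronic barrier too low: on the same geometries ωB97M-V/def2-TZVP gives 33.8 kcal/mol.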